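Start with what the drawing shows. The reactant `[CH:2]1=[CH:8]C[C@@H:7](c2ccccn2)[CH:9]=[CH:1]1` is a six-membered carbocycle that holds a conjugated diene, one methylene group, and one saturated carbon, C7. That carbon bears the hydrogen H7 and a pyridyl ring, attached through the carbon next to the pyridine nitrogen. With labels the molecule is `c1ccc([C@@H:7]2C[CH:8]=[CH:2][CH:1]=[CH:9]2)nc1`. Going round the ring from C7, the chain runs C7, C9, C1, C2, C8, and the unlabelled methylene group then links C8 back to C7. The two double bonds of the reactant are C9-C1 and C2-C8.

The product `C1=CCCC(c2ccccn2)=C1`, with labels `c1ccc([C:7]2=[CH:9][CH:1]=[CH:2][CH2:8]C2)nc1`, has the same skeleton, but the former H7 now sits on C8. The bond H7-C7 breaks and the bond H7-C8 forms. The diene moves along by one position. C7-C9 rises to a double bond and C1-C2 rises to a double bond. C9-C1 drops to a single bond and C2-C8 drops to a single bond. In the product the pyridyl group stands on a carbon of the diene, and C8 has become a second methylene group beside the old one.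

So a hydrogen goes from one end of a five-carbon chain to the other, inside one ring. What is open? How many stages does the path have? Where on it does the transition state lie? How does H7 stand between its two carbons near the top, and how high is the top?

On the shape, the path runs in one stage. To follow the two bonds to H7 a yardstick is needed: the charges are IAO charges and the bond orders are of Wiberg's kind, in the IAO basis. For the energies, barriers are counted from the minimum at the reactant end of the path; unless something else is named they are given in electronic energy, in the gas phase, at B3LYP-D3(BJ)/def2-SVP.

The place to look at in the middle of the path is H7 and its distances to C7 and to C8. The calculation finds that at 50% of the stretch of the path in which the bonds change the electronic energy at B3LYP-D3(BJ)/def2-SVP in the gas phase is 37.5 kcal/mol above the minimum at the reactant end of the path, with H7-C8 at 1.58 Å (bond order 0.36), H7-C7 at 1.47 Å (0.49).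

How close is this point to the saddle point? In the computed path the transition state lies at 54% of the stretch of the path in which the bonds change, and judged by how far the bond changes have come, the transition state is central. Each of the two bonds to H7 has its own midpoint: H7-C7 is half changed at 52% of the stretch of the path in which the bonds change, and H7-C8 is half changed at 57% of that stretch.

Now the height. The top of this path stands for a barrier in electronic energy above the minimum at the reactant end of the path at B3LYP-D3(BJ)/def2-SVP in the gas phase that comes to 37.7 kcal/mol. A second level on the same geometries gives a barrier in electronic energy above the minimum at the reactant end of the path at ωB97M-V/def2-TZVP//B3LYP-D3(BJ)/def2-SVP in the gas phase that comes to 40.4 kcal/mol.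

What remains is the product end. The thing to look at there is again H7, now with C8 as the carbon to check for a regular bond length and C7 as the one left. Close to the end of the stretch, at 94% of the stretch of the path in which the bonds change the electronic energy at B3LYP-D3(BJ)/def2-SVP in the gas phase is 13.7 kcal/mol above the minimum at the reactant end of the path, with H7-C8 at 1.14 Å (bond order 0.85), H7-C7 at 2.01 Å (0.05).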